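`COC(=O)CC[S:2]C.C1CC1[CH2:5][Br:7]`

S2-C5 has to form and C5-Br7 has to break, and that is my whole list for `COC(=O)CC[S:2]C.C1CC1[CH2:5][Br:7]>>COC(=O)CC[S@+:2](C)[CH2:5]C1CC1.[Br-:7]`. As drawn, from left to right, this step is a bimolecular alkylation of a sulfide by an alkyl halide to a sulfonium salt. I read the left side atom by atom. S2 is a sulfur with two carbon neighbours. One neighbour is a methyl group. The other neighbour opens a two-carbon chain that ends in a methyl ester. That ester group takes no part in my list of bonds. The second partner holds a three-membered carbon ring. C5 is the methylene carbon attached to that ring, and it carries Br7. Now the right side. S2 has three carbon neighbours there, and C5 is the new one. S2 bears a formal positive charge. Br7 stands alone with a formal negative charge. Two species go in, and two species come out. I write the count down: one bond forms, one bond breaks. I commit to that reading: C5 is the one atom shared by both bonds on my list. That gives me two lengths to watch, S2-C5 and C5-Br7.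

Before I follow any atom, I fix my terms: the level is B3LYP-D3(BJ)/ma-def2-SVP (with p functions on hydrogen) in a conductor-like polarizable continuum model of acetonitrile and the energies are given in electronic energy, unless something else is named; a barrier is counted from the complex of the two partners; the geometries were optimised in that medium too. For the bonds, the bond orders are of Wiberg's kind, in the IAO basis. The path runs in one stage. I look at C5 and its two neighbours, S2 and Br7. 24% into the stretch of the path in which the bonds change, the electronic energy at B3LYP-D3(BJ)/ma-def2-SVP (with p functions on hydrogen) in a conductor-like polarizable continuum model of acetonitrile stands at 9.9 kcal/mol above the complex of the two partners; S2-C5 is 2.94 Å long (bond order 0.09), C5-Br7 is 2.40 Å long (0.64).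

Now the top of the path. Where does the transition state lie? The transition state lies at 48% of the stretch of the path in which the bonds change. How far have the two bonds changed there? The two forming and breaking bonds have made 46% of their change in bond order at the transition state, on average: by that measure (under 40% early, over 60% late) it is central; where it lies on the way, in per cent of the stretch, is another measure. How high is the barrier? The calculation gives a barrier of 12.6 kcal/mol in electronic energy above the complex of the two partners at B3LYP-D3(BJ)/ma-def2-SVP (with p functions on hydrogen) in a conductor-like polarizable continuum model of acetonitrile. Beside it stands a barrier of 19.1 kcal/mol in electronic energy above the complex of the two partners at ωB97M-V/def2-TZVP//B3LYP-D3(BJ)/ma-def2-SVP (with p functions on hydrogen) in a conductor-like polarizable continuum model of acetonitrile.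

I hold on to those two figures and move toward the right side of the drawing. I look at S2 and Br7 again, both measured from C5. 97% into the stretch of the path in which the bonds change, the electronic energy at B3LYP-D3(BJ)/ma-def2-SVP (with p functions on hydrogen) in a conductor-like polarizable continuum model of acetonitrile stands at 0.3 kcal/mol above the complex of the two partners; S2-C5 is 2.01 Å long (bond order 0.84), C5-Br7 is 3.18 Å long (0.04). The point at 97% of that stretch is not the path's end: its energy stands 9.4 kcal/mol above the minimum at the product end of the path. The step comes out with a reaction energy of -9.1 kcal/mol in electronic energy between the minima at the two ends of the path at B3LYP-D3(BJ)/ma-def2-SVP (with p functions on hydrogen) in a conductor-like polarizable continuum model of acetonitrile.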